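Notes to self on one ring closure with four alkyne partners. Start from the drawing: `C/[N+:2]([CH2-:6])=[CH:7]/c1ccc(F)cc1.Cl[C:8]#[CH:3]>>C[N:2]1[CH2:6][CH:3]=[C:8](Cl)[C@H:7]1c1ccc(F)cc1`.

The dipole, `[CH2-:6]/[N+:2](C)=[CH:7]\c1ccc(F)cc1`, is the same in all four members. Its nitrogen N2 carries a methyl group and the formal positive charge, and it links two carbons. C6 is a bare methylene end with the formal negative charge. C7 holds one hydrogen and a para-fluorophenyl ring, and C7-N2 is drawn as a double bond. The other partner is a terminal alkyne. Its C3 carries only hydrogen, and its C8 carries the group that varies.

What has to happen can be read off the two ends. Two bonds form, C6-C3 and C7-C8, and the reacting atoms make a ring of five atoms at the transition state. In the product, `C[N:2]1[CH2:6][CH:3]=[C:8](Cl)[C@H:7]1c1ccc(F)cc1`, the atoms N2, C6, C3, C8 and C7 make up the five-membered ring. C7-N2 drops to a single bond, and C8-C3 stays in the ring as its double bond.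

Only the group on C8 changes. C8 bonds to C7, so that group ends up right next to the carbon with the aryl ring. The members sort by the atom bound to C8. The chloro alkyne `C#CCl` and the bromo alkyne `C#CBr` put a halogen there. The methylthio alkyne `C#CSC` puts sulfur there, with a methyl group behind it. The trifluoromethyl alkyne `C#CC(F)(F)F` puts carbon there, with three fluorines on it.

The forecaster reasoned that the dipole would be the electron-rich side, so the barrier should depend chiefly on how well the alkyne accepts electrons. A group on C8 that takes up charge should lower the barrier, and one that donates into the triple bond should raise it. The forecaster judged that the trifluoromethyl group would be the strongest acceptor, so that member should have the lowest barrier. The forecaster thought that both halogens would withdraw inductively and also give some lone-pair density back. The forecaster reasoned that bromine would be the more polarizable and back-donate less, so the bromo member should sit below the chloro member. The forecaster argued that the sulfur lone pair would donate into the triple bond, so the methylthio member should have the highest barrier.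

Now the calculation. Unless something else is named, barriers are counted from the separated molecules and given in electronic energy, in the gas phase, at ωB97M-V/def2-TZVP//B3LYP-D3(BJ)/def2-SVP. The blind forecast that the barriers would rise in the order the trifluoromethyl member, the bromo member, the chloro member and the methylthio member does not hold: in rising order of the barrier in electronic energy above the separated molecules at ωB97M-V/def2-TZVP//B3LYP-D3(BJ)/def2-SVP in the gas phase: the trifluoromethyl member, -3.8 kcal/mol; the methylthio member, -1.5 kcal/mol; the bromo member, 0.4 kcal/mol, and the chloro member, 1.0 kcal/mol, about the same. The four barriers cover a range of 4.8 kcal/mol between the lowest and the highest value of the barrier in electronic energy above the separated molecules at ωB97M-V/def2-TZVP//B3LYP-D3(BJ)/def2-SVP in the gas phase in the series.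

Does the reaction energy move with the barrier from member to member? In rising order of the reaction energy in electronic energy between the separate, relaxed molecules of the two sides at ωB97M-V/def2-TZVP//B3LYP-D3(BJ)/def2-SVP in the gas phase: the trifluoromethyl member, -94.2 kcal/mol, and the chloro member, -94.0 kcal/mol, and the bromo member, -93.6 kcal/mol, about the same; the methylthio member, -88.8 kcal/mol.

One note on conventions before the geometry: the charges are IAO charges and the bond orders are of Wiberg's kind, in the IAO basis, at B3LYP-D3(BJ)/def2-SVP. The transition state is early in all four members. At the transition state of the chloro member, C6-C3 and C7-C8 are about equally far along, and C6-C3 and C7-C8 are about equally far along at the transition state of the bromo member. C6-C3 and C7-C8 are about equally far along at the transition state of the trifluoromethyl member.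

Now the distances, one new bond at a time. Take C6-C3. In rising order of the length of C6-C3 at the transition state: the methylthio member, 2.37 Å; the chloro member, 2.51 Å, and the trifluoromethyl member, 2.52 Å, and the bromo member, 2.53 Å, about the same.

And does the C7-C8 distance at the transition state go along with the barrier? In rising order of the length of C7-C8 at the transition state: the chloro member, 2.55 Å; the bromo member, 2.59 Å; the trifluoromethyl member, 2.66 Å, and the methylthio member, 2.68 Å, about the same.

Among the four members, in every pair that differs in both, the lower barrier in electronic energy above the separated molecules at ωB97M-V/def2-TZVP//B3LYP-D3(BJ)/def2-SVP in the gas phase goes with the longer C7-C8 distance at the transition state; in one further pair the barrier differs though that distance does not.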